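What has to be made and what has to be broken in `CC(C)(CC#N)[C:4]#[CH:9].C[BH:5]C>>CC(C)(CC#N)/[CH:4]=[CH:9]/[B:5](C)C`?

Two bonds have to be made, C9-B5 and C4-H5, and one has to be broken, B5-H5. As drawn, from left to right, this step is a hydroboration of an alkyne by a free monomeric borane, boron and hydrogen adding to one side over four centres.

Start with the alkyne, `[CH:9]#[C:4]C(C)(C)CC#N`. Its terminal carbon C9 carries one hydrogen and is triple-bonded to C4. C4 is attached to a carbon that bears two methyl groups and a methylene arm ending in a cyano group, and that carbon has no hydrogen of its own. The borane, `C[BH:5]C`, is dimethylborane: B5 carries two methyl groups and H5, which makes three neighbours in all.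

Now look at the other side. The product, `C[B:5](C)/[CH:9]=[CH:4]/C(C)(C)CC#N`, is an alkenylborane, and C9-C4, the triple bond of the alkyne, is a double bond here. C9 holds B5 and its own hydrogen. C4 holds the former H5 and the carbon with the two methyl groups. B5 has C9 and its two methyl groups as neighbours. As drawn, B5 on C9 and the carbon substituent on C4 stand trans across the double bond, which places B5 and H5 cis to each other.

The geometries come from B3LYP-D3(BJ)/def2-SVP and stay the same at both levels; by reaction energy is meant the difference between the separate, relaxed molecules of the two sides; electronic energies in the gas phase are used throughout. This step's reaction energy is -54.2 kcal/mol at B3LYP-D3(BJ)/def2-SVP and -50.7 kcal/mol at ωB97M-V/def2-TZVP: the reaction energy shifts by +3.5 kcal/mol. For this class (104 counted steps), shifts run from +2.8 kcal/mol to +4.4 kcal/mol in eight cases of ten, with a median of +3.6 kcal/mol; among those counted, this step lies inside that span. With a further step of this class in hand, add 3.6 kcal/mol to the value at B3LYP-D3(BJ)/def2-SVP, and the result estimates its reaction energy at ωB97M-V/def2-TZVP, give or take 0.8 kcal/mol, as far as that span reaches from the median; that margin is on the change of level alone. On this step: -54.2 kcal/mol plus 3.6 kcal/mol gives -50.6 kcal/mol, against -50.7 kcal/mol at ωB97M-V/def2-TZVP; 0.1 kcal/mol apart, inside the margin.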